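Let us start with what is drawn on the board. In `C/[N:5]=[C:9](\C)[NH:3][C:4](=O)O` the central carbon C9 carries a methyl group and two nitrogens. N5 is joined to C9 by a double bond and bears a methyl group. N3 is joined to C9 by a single bond, bears a hydrogen, and holds C4, the carbon of the carboxylic acid group. In `[H]/[N:3]=[C:9](\C)[N:5](C)[C:4](=O)O` that same carboxyl carbon sits on N5, next to the methyl group, and N3 keeps only its hydrogen.

So the carboxyl group moves from one nitrogen to the other across C9. N3-C4 breaks and C4-N5 forms. In the drawings N3-C9 rises to a double bond and C9-N5 drops to a single bond. At the saddle point the reacting atoms N3, C4, N5 and C9 form a ring of four atoms.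

We found the saddle point and the minima on both sides at B3LYP-D3(BJ)/def2-SVP; the other levels are single points on those geometries. What do we want to know? How high is the climb, and how does that number move when we keep these structures and change the level?

Here is our convention: what follows is electronic energy at B3LYP-D3(BJ)/def2-SVP in the gas phase wherever nothing else is named, with each barrier counted from the minimum at the reactant end of the path.

We take the shifts one level after another. The calculation gives that, in electronic energy in the gas phase, the change from B3LYP-D3(BJ)/def2-SVP to M06-2X/def2-TZVP//B3LYP-D3(BJ)/def2-SVP moves the barrier, counted from the minimum at the reactant end of the path, by 0.0 kcal/mol, which counts as about the same. For the next level the calculation gives that, in electronic energy in the gas phase, the change from B3LYP-D3(BJ)/def2-SVP to ωB97M-V/def2-TZVP//B3LYP-D3(BJ)/def2-SVP lowers the barrier, counted from the minimum at the reactant end of the path, by 1.5 kcal/mol.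

Now the barriers themselves, in the same order of levels. The calculation gives that, with the saddle point and the minima on both sides kept as optimised at B3LYP-D3(BJ)/def2-SVP, the barrier in electronic energy above the minimum at the reactant end of the path in the gas phase comes to 35.3 kcal/mol at B3LYP-D3(BJ)/def2-SVP, 35.3 kcal/mol at M06-2X/def2-TZVP and 33.8 kcal/mol at ωB97M-V/def2-TZVP.

That leaves the two ends of the path. How do the two minima stand relative to each other? At the geometry's own level the calculation gives a 4.1 kcal/mol reaction energy in electronic energy between the minima at the two ends of the path at B3LYP-D3(BJ)/def2-SVP in the gas phase. Next we write down a 2.7 kcal/mol reaction energy in electronic energy between the minima at the two ends of the path at M06-2X/def2-TZVP//B3LYP-D3(BJ)/def2-SVP in the gas phase. The calculation then gives a 2.7 kcal/mol reaction energy in electronic energy between the minima at the two ends of the path at ωB97M-V/def2-TZVP//B3LYP-D3(BJ)/def2-SVP in the gas phase.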